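Student: Here is my reaction, `C/[N+:3]([O-:2])=[CH:6]/c1cccs1.O=C[CH:8]=[CH2:4]>>C[N:3]1[O:2][CH2:4][C@@H:8](C=O)[C@H:6]1c1cccs1`: how do I follow it along its path, bond by bond?

Tutor: Begin with the bonds that have to be made and broken. C6-C8 forms and O2-C4 forms, so two new bonds appear. C6-N3 drops to a single bond, and C8-C4 drops to a single bond. Those two are drawn double on the left and single on the right, so neither atom pair comes apart.

Now read the partners atom by atom, slowly. In the nitrone, N3 carries a methyl group and O2, and C6 carries a thiophene ring, joined through the ring carbon next to sulfur. N3 is formally positive and O2 formally negative. In the alkene, C4 is a methylene end and C8 carries the formyl group. Walk round the right-hand side: N3, O2, C4, C8, C6 and back to N3. The formyl group and the thiophene ring stand on neighbouring atoms of that ring, C8 and C6, and N3 and O2 are neutral as drawn. The new ring has five members: one nitrogen, one oxygen and three carbons.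

The step drawn here, read from left to right, is a 1,3-dipolar cycloaddition of a nitrone to an alkene.

The calculated transition state has the exo shape, with the formyl group as its reference, and it is s-trans at that group.

Now to the path. Here the level is B3LYP-D3(BJ)/def2-SVP in the gas phase, energies are told in electronic energy and a barrier is measured from the complex of the two partners, save where something else is named. The bond orders are of Wiberg's kind, in the IAO basis and the charges are IAO charges.

Take the two pairs of atoms that have to meet, C6 with C8 and O2 with C4. What are their distances at the opening of the stretch in which the bonds change? 1% into the stretch of the path in which the bonds change, the electronic energy at B3LYP-D3(BJ)/def2-SVP in the gas phase stands at 4.1 kcal/mol above the complex of the two partners; C6-C8 is 2.83 Å long (bond order 0.04), O2-C4 is 2.44 Å long (0.09).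

What do C6-C8 and O2-C4 look like at a second point on the way? 49% into the stretch of the path in which the bonds change, the electronic energy at B3LYP-D3(BJ)/def2-SVP in the gas phase stands at 16.8 kcal/mol above the complex of the two partners; C6-C8 is 2.32 Å long (bond order 0.27), O2-C4 is 1.92 Å long (0.45).

Note that the point at 49% of that stretch is not the path's end: its energy stands 23.5 kcal/mol above the minimum at the product end of the path. The calculation gives a reaction energy of -6.7 kcal/mol in electronic energy between the minima at the two ends of the path at B3LYP-D3(BJ)/def2-SVP in the gas phase.

Where does the transition state lie? The transition state is reached at 55% of the stretch of the path in which the bonds change. Judged by how far the bond changes have come at the transition state, 46% on average (under 40% early, over 60% late), the transition state is central; the per cent of the stretch says where it lies on the way, which is another measure. The path runs in one stage.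

How high is that transition state? The climb comes out as a 17.4 kcal/mol barrier in electronic energy above the complex of the two partners at B3LYP-D3(BJ)/def2-SVP in the gas phase. Beside it stands an 18.6 kcal/mol barrier in electronic energy above the complex of the two partners at ωB97M-V/def2-TZVP//B3LYP-D3(BJ)/def2-SVP in the gas phase. On the same geometries the more reliable ωB97M-V/def2-TZVP gives this step a reaction energy of -15.7 kcal/mol.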